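Student: In `CC(O)C(C)CN=O` the hydroxyl group and the nitroso group sit at opposite ends of the chain, so how does this molecule split into `CC=O` and `CC1CN1O` in a single step?

Tutor: Let me turn that into one pointed question: of the four bonds that must be made or unmade, which has changed by the greatest share at the saddle point? Read the labelled reaction, `C[CH:5]([OH:1])[CH:2](C)C[N:3]=[O:6]>>C[CH:5]=[O:1].C[CH:2]1C[N:3]1[OH:6]`. C5 carries a methyl group and the hydroxyl oxygen O1, and O1 holds H1. C5 is bonded to C2, which bears its own methyl group and a methylene group. That methylene group carries the nitroso nitrogen N3, doubly bonded to O6.

Now compare with the products. C5-C2 breaks, and that is what divides the skeleton into two molecules. O1-H1 breaks as well. The aldehyde keeps C5 and O1, and C5-O1 rises to a double bond. On the other fragment C2-N3 forms, so C2, the methylene carbon and N3 make a three-membered ring. O6-H1 forms, and N3-O6 drops to a single bond, which leaves a hydroxyl group on the ring nitrogen.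

Count the atoms involved: O1, H1, O6, N3, C2 and C5. At the transition state these reacting atoms form a ring of six atoms. What the drawing leaves open is how long the four bonds are there, and how far each has changed.

The RGD1 data set reports no path followed from this saddle point at a DFT level; it assigned the saddle point to this reaction with a trained classifier. The saddle point and the energies are the set's: electronic energies at B3LYP-D3/TZVP in the gas phase, each side as the set optimised it, each molecule on its own. Ours, at B3LYP-D3(BJ)/def2-SVP on the set's geometries, are the bond orders (Wiberg, IAO basis) and the IAO charges.

The optimised saddle point has 2.02 Å for C2-N3 and 1.37 Å for O6-H1 and 2.47 Å for C5-C2 and 1.09 Å for O1-H1 at the transition state. Lengths of different kinds of bond are awkward to set against each other, and bond orders give a common scale. On the two breaking bonds, the bond order of C5-C2 at the transition state, 0.31, is smaller than that of O1-H1, 0.56. As shares of the whole change, C5-C2 stands at 68% of its change in bond order at the transition state, while O1-H1 stands at 31% of its change in bond order. That answers the pointed question for this pair: C5-C2 is further along than O1-H1 at the transition state.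

What about the hydrogen, which sits between two oxygens? Here O1-H1 and O6-H1 are about equally far along at the transition state. And the ring closure against the cleavage at the same carbon? For those two, at the transition state, C2-N3 is less advanced than C5-C2; in numbers, C2-N3 stands at 42% of its change in bond order at the transition state.

Does the saddle point look like one side or the other? Overall, on average the four forming and breaking bonds stand at 43% of their change in bond order, and this is a central transition state.

Only now the energies. How high is the climb? The computed result is a barrier above the reactant that comes to 51.0 kcal/mol. How do the two sides compare? The products stand at a reaction energy of 17.2 kcal/mol. For the way back, aldehyde and ring compound face a reverse barrier above the separate products that comes to 33.7 kcal/mol.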